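At the reactant end of the path two separate molecules lie side by side. One is `COc1ccc([C:6]#[N+:1][CH2-:2])cc1`, in which a methoxy-substituted benzene ring carries C6, C6 is drawn with a triple bond to the positively charged N1, and N1 is bonded to the methylene carbon C2, which bears the formal negative charge. The other is `FC(F)(F)[CH:7]=[CH2:5]`, an alkene whose carbon C7 holds the trifluoromethyl group and whose other end, C5, is an unsubstituted methylene group. The product is `COc1ccc([C:6]2=[N:1][CH2:2][CH2:5][C@H:7]2C(F)(F)F)cc1`. Its new ring has five members and contains C6, N1, C2, C5 and C7 in that sequence. Reading the drawings side by side gives the list of changes. C6-C7 forms, and it joins the aryl-bearing carbon to the carbon that holds the trifluoromethyl group. C2-C5 forms, and it joins the two methylene carbons. C7-C5 drops to a single bond, and C6-N1 drops from a triple to a double bond. The formal charges on N1 and C2 are gone in the product, and C7 has become a stereocentre.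

The drawings leave several things open. Where on the path does the transition state lie? How high is it? How long are the two new bonds at the points along the way, and does the path pass through any resting place between reactants and product?

Distances alone do not say how much bonding has developed, so a measure is needed: charges are IAO charges and bond orders are Wiberg bond orders in the IAO basis. The heights need a convention as well: unless something else is named, an energy here is an electronic energy at B3LYP-D3(BJ)/def2-SVP in the gas phase, and a barrier is counted from the complex of the two partners.

The place to look at near the start of the stretch is the pair of gaps between the molecules, from C6 to C7 and from C2 to C5. In the calculation, at 25% of the stretch of the path in which the bonds change the electronic energy at B3LYP-D3(BJ)/def2-SVP in the gas phase is 2.6 kcal/mol above the complex of the two partners, with C6-C7 at 2.54 Å (bond order 0.18), C2-C5 at 2.49 Å (0.22).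

The next thing to locate is the saddle point itself. On the computed path, the transition state lies at 28% of the stretch of the path in which the bonds change. As a classification, judged by how far the bond changes have come, the transition state is early. As for the two gaps there, C2-C5 and C6-C7 are about equally far along at the transition state. The climb to this point comes out as a 2.6 kcal/mol barrier in electronic energy above the complex of the two partners at B3LYP-D3(BJ)/def2-SVP in the gas phase. A single-point energy on the same geometries gives a 3.9 kcal/mol barrier in electronic energy above the complex of the two partners at ωB97M-V/def2-TZVP//B3LYP-D3(BJ)/def2-SVP in the gas phase.

How many stages does the path have beyond the saddle point? According to the computed profile, the path has a single stage. The course of each new bond can also be marked by one position on the path. For the bond between the methylene carbons, C2-C5 reaches half of its change at 46% of the stretch of the path in which the bonds change. For the bond to the carbon that holds the trifluoromethyl group, C6-C7 reaches half of its change at 54% of that stretch.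

What remains is the product side, where the same two contacts are to be inspected again, now beside the energy of the closing ring. Toward that end, at 74% of the stretch of the path in which the bonds change the electronic energy at B3LYP-D3(BJ)/def2-SVP in the gas phase is 27.8 kcal/mol below the complex of the two partners, with C6-C7 at 2.10 Å (bond order 0.70), C2-C5 at 1.70 Å (0.90).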